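In `CO[C:8](C)=[C:2]=O.COC(OC)[CH:4]=[O:5]>>COC(OC)[C@@H:4]1[C@@:8](C)(OC)[C:2](=O)[O:5]1`, C8 carries a methoxy group and a methyl group and is doubly bonded to C2, the central carbon of the ketene. C4 is the aldehyde carbon: it is doubly bonded to O5 and stands next to an acetal carbon bearing two methoxy groups. Two bonds form, C8-C4 and C2-O5, while C8-C2 and C4-O5 each drop to a single bond. The product is a four-membered lactone.

From these structures the forecaster pictured a thermal cycloaddition in which O5 would reach toward C2 and the ring would then close at C8-C4. It reasoned that the methoxy group on C8 would make C2 less electrophilic and the ketene more stable, which should raise the barrier slightly, but it was mistaken about the stability, since an alkoxy group destabilises a ketene. The forecaster thought that the acetal carbon would partly offset this by making C4 more electrophilic. The forecaster expected the new four-membered ring and the loss of the aldehyde's carbonyl pi bond to cost energy at the saddle point. For the overall change, the forecaster reasoned that trading a cumulated double bond and a carbonyl pi bond for two sigma bonds should release energy. The forecaster expected the ring, the lost conjugation of the methoxy group (which it had wrongly taken to stabilise the ketene) and the new quaternary centre to take a share of that back. The forecaster concluded that the reaction should be clearly exothermic yet moderate in size.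

The level is ωB97M-V/def2-TZVP//B3LYP-D3(BJ)/def2-SVP in the gas phase and the energies are given in electronic energy, unless something else is named; a barrier is counted from the separated molecules. The calculation yields a barrier in electronic energy above the separated molecules at ωB97M-V/def2-TZVP//B3LYP-D3(BJ)/def2-SVP in the gas phase that comes to 14.6 kcal/mol. Concerning the height of the saddle point, the blind forecast of 31.0 kcal/mol for the barrier in electronic energy above the separated molecules at ωB97M-V/def2-TZVP//B3LYP-D3(BJ)/def2-SVP in the gas phase came out 16.4 kcal/mol too high. For the overall change the calculation arrives at a reaction energy in electronic energy between the separate, relaxed molecules of the two sides at ωB97M-V/def2-TZVP//B3LYP-D3(BJ)/def2-SVP in the gas phase that comes to -46.5 kcal/mol. The blind forecast of -24.0 kcal/mol for the reaction energy in electronic energy between the separate, relaxed molecules of the two sides at ωB97M-V/def2-TZVP//B3LYP-D3(BJ)/def2-SVP in the gas phase came out 22.5 kcal/mol too high.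

The barrier also has a second starting point, the minimum in which the two partners already lie together, and from there the calculation reaches a barrier in electronic energy above the complex of the two partners at ωB97M-V/def2-TZVP//B3LYP-D3(BJ)/def2-SVP in the gas phase that comes to 20.7 kcal/mol. The distance between the two starting points can also be stated for the level of the geometry optimisation. Counted from the complex of the two partners the barrier in electronic energy at B3LYP-D3(BJ)/def2-SVP in the gas phase is 8.6 kcal/mol higher than counted from the separated molecules. Keep basis-set superposition in mind: with a double-zeta basis, partners that sit close use each other's basis functions, so the complex and the saddle point both come out a few kcal/mol too low relative to the separated molecules.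

Now the geometries stay fixed and only the evaluation of the energy changes. The barrier in electronic energy above the separated molecules in the gas phase, always with the saddle point and the minima on both sides as optimised at B3LYP-D3(BJ)/def2-SVP, comes to 10.2 kcal/mol at B3LYP-D3(BJ)/def2-SVP, 8.7 kcal/mol at B3LYP-D3(BJ)/6-31G(d), 16.1 kcal/mol at M06-2X/6-311+G(d,p), 16.6 kcal/mol at M06-2X/def2-TZVP and 14.6 kcal/mol at ωB97M-V/def2-TZVP. Going from B3LYP-D3(BJ)/def2-SVP to B3LYP-D3(BJ)/6-31G(d)//B3LYP-D3(BJ)/def2-SVP, in electronic energy in the gas phase, lowers the barrier, counted from the separated molecules, by 1.5 kcal/mol. In the same comparison, going from B3LYP-D3(BJ)/def2-SVP to M06-2X/6-311+G(d,p)//B3LYP-D3(BJ)/def2-SVP, in electronic energy in the gas phase, raises the barrier, counted from the separated molecules, by 5.8 kcal/mol, and going from B3LYP-D3(BJ)/def2-SVP to M06-2X/def2-TZVP//B3LYP-D3(BJ)/def2-SVP, in electronic energy in the gas phase, raises the barrier, counted from the separated molecules, by 6.3 kcal/mol.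

The last setting to vary is the continuum around the molecules. Going from the gas phase to a conductor-like polarizable continuum model of acetonitrile at B3LYP-D3(BJ)/def2-SVP, in electronic energy, raises the barrier, counted from the separated molecules, by 1.2 kcal/mol, and going from the gas phase to the SMD (solvation model based on density) continuum model of acetonitrile at B3LYP-D3(BJ)/def2-SVP, in electronic energy, raises the barrier, counted from the separated molecules, by 1.2 kcal/mol. Going from the gas phase to a conductor-like polarizable continuum model of toluene at B3LYP-D3(BJ)/def2-SVP, in electronic energy, moves the barrier, counted from the separated molecules, by 0.7 kcal/mol, which counts as about the same, and going from the gas phase to the SMD (solvation model based on density) continuum model of toluene at B3LYP-D3(BJ)/def2-SVP, in electronic energy, raises the barrier, counted from the separated molecules, by 1.1 kcal/mol.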